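`Cc1ccc(Nc2ncc3c(n2)C[C@H](C)C[C:1]3=[O:6])cc1.[IrH+:5]<-1<-2<-3<-4<-5([O:4]CC[NH:7]1C)<-[c-]1(C)[c]5([c]2([c]4(C)[c]31C)C)C`

On both sides of this step the pyrimidine ring stays fused to its carbocycle, the tolylamino group stays on the pyrimidine, and the ring methyl group stays on its stereocentre. The ethylene chain also still links O4 to N7, and both of these atoms remain on Ir5. Around that fixed frame, a pyrimidine-fused cyclohexanone and an iridium hydride amine complex become the secondary alcohol and an iridium amido complex: `Cc1ccc(Nc2ncc3c(n2)C[C@H](C)C[C:1]3=[O:6])cc1.[IrH+:5]<-1<-2<-3<-4<-5([O:4]CC[NH:7]1C)<-[c-]1(C)[c]5([c]2([c]4(C)[c]31C)C)C>>Cc1ccc(Nc2ncc3c(n2)C[C@H](C)C[C@H:1]3[OH:6])cc1.[Ir+:5]<-1<-2<-3<-45(<-[c]6(C)[c]4([c]1([c]3([c-]62C)C)C)C)[O:4]CC[N:7]5C`. As drawn, the step is a transfer of two hydrogens, one from iridium and one from nitrogen, to a carbonyl group. Arrows in the drawing mark ligand atoms that lend electrons to the metal, and neighbouring carbons with arrows are held side-on as one unit. OrbMol v2 (a neural network potential) yielded the energies and coordinates. At the start Ir5 carries pentamethylcyclopentadienyl and an amino alkoxide. The whole is neutral, as the charges drawn on the metal and on its ring cancel.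

Now the atoms that move. C1 is the carbonyl carbon, bonded to the pyrimidine ring and to a methylene group of the carbocycle, and O6 is its oxygen. H5 sits on the metal, while H7 sits on N7, which also bears a methyl group and the ethylene chain. In the drawing C1-H5 and O6-H7 form while Ir5-H5 and N7-H7 break. At the start and at the end the two molecules form a single complex.

The drawing leaves several matters open. How is the ketone turned towards the metal fragment? How far along are the two hydrogens at the saddle point, and do they travel in step? What happens to the links between the metal and its chelate? What energy does the passage demand?

The aromatic ring on C1 faces the ring ligand of Ir5, and the opposite arrangement was not computed. The departing hydrogens come first. Ir5-H5 goes from 1.60 Å in the reactant form to 1.94 Å in the transition structure, and N7-H7 moves from 1.02 Å in the reactant form to 1.12 Å in the transition state. At the saddle point the hydride lies nearer to carbon than to the metal but still bridges both, and the proton is on the move. The angle Ir5-H5-C1 measures 152° at the saddle point, and at the saddle point the angle N7-H7-O6 comes to 170°. No length is given for O6-H7 at the saddle point, where the method is less certain. The new bonds complete the picture. C1-H5 runs from 1.24 Å in the transition structure to 1.10 Å in the product form, and O6-H7 is 0.98 Å in the product form. O6-C1 goes from 1.22 Å through 1.32 Å in the transition structure to 1.42 Å. The chelate answers the third question. Ir5-N7 is 2.16 Å in the reactant form, 2.10 Å in the transition structure and 1.97 Å in the product form, and Ir5-O4 measures 2.01 Å at the transition state, against 2.06 Å in the reactant form and 1.97 Å in the product form.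

The energies remain. OrbMol v2 aims to copy ωB97M-V/def2-TZVPD; a small network taught at that level on similar steps corrected its electronic energies. Zero-point energy is not part of the electronic energies, and a hydrogen moves in this step. The measure is gas-phase electronic energy, from the starting form. The passage demands a climb of 21.1 kcal/mol to the saddle point. The start is one located arrangement of the partners, in one conformer, which need not be the lowest. The end lies 6.1 kcal/mol above the start, which leaves 15.0 kcal/mol for the reverse step. Just this step of the cycle was computed.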